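`FC(F)[C:6]#[N+:2][N-:8]c1ccccc1.N#CC[N:9]=[CH2:5]`

One group is all that separates the two reactions: the substituent on N9. In the cyanomethyl member the partner that carries it is `C=NCC#N`, and in the trifluoromethyl member it is `C=NC(F)(F)F`. Both meet the same molecule, `FC(F)[C:6]#[N+:2][N-:8]c1ccccc1`, whose chain of C6, N2 and N8 bears a difluoromethyl group on C6 and a phenyl ring on N8. With labels on the reacting atoms, the cyanomethyl reaction is drawn as `FC(F)[C:6]#[N+:2][N-:8]c1ccccc1.N#CC[N:9]=[CH2:5]>>N#CC[N:9]1[C:6](C(F)F)=[N:2][N:8](c2ccccc2)[CH2:5]1`.

Two bonds form, C6-N9 and N8-C5, and a five-membered ring closes through N9, C6, N2, N8 and C5. N9-C5 drops to a single bond, and C6-N2 drops from a triple to a double bond. The varied group stands directly on an atom that gains a bond, and N9 is also bonded to C5, the carbon that takes up the other new bond. What does the change do to the barrier? Which of the two new bonds does it touch at the transition state, and how?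

Start with the height of the barrier. The level is ωB97M-V/def2-TZVP//B3LYP-D3(BJ)/def2-SVP in the gas phase, the energies are given in electronic energy and a barrier is counted from the separated molecules, unless something else is named. In the calculation, from the trifluoromethyl member to the cyanomethyl member the barrier in electronic energy above the separated molecules at ωB97M-V/def2-TZVP//B3LYP-D3(BJ)/def2-SVP in the gas phase goes up by 2.1 kcal/mol, from 1.9 kcal/mol to 4.0 kcal/mol.

What happens at the saddle point of each member? The group stands on N9. The bond to ask about next is C6-N9, the one N9 itself forms. C6-N9 at the transition state of the trifluoromethyl member, 2.23 Å, is longer than that bond at the transition state of the cyanomethyl member, 2.12 Å. Then comes N8-C5, on the carbon bonded to N9. N8-C5 at the transition state of the trifluoromethyl member, 2.31 Å, is shorter than that bond at the transition state of the cyanomethyl member, 2.54 Å. Inside each member the two distances can be set against one another. C6-N9 at the transition state of the trifluoromethyl member, 2.23 Å, is shorter than N8-C5, 2.31 Å, while N8-C5 at the transition state of the cyanomethyl member, 2.54 Å, is longer than C6-N9, 2.12 Å.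

For what comes next, bond orders are Wiberg bond orders in the IAO basis, at B3LYP-D3(BJ)/def2-SVP. How far have the two forming bonds come at the saddle point? The mean share of their change in bond order that the two forming bonds have made at the transition state of the trifluoromethyl member, 21%, and that at the transition state of the cyanomethyl member, 20%, are about the same, and the transition state is early in both members. As for the two bonds of one member, N8-C5 and C6-N9 are about equally far along at the transition state of the trifluoromethyl member. How evenly do they change across the pair? The synchronicity at the transition state of the trifluoromethyl member, 0.96, is larger than that at the transition state of the cyanomethyl member, 0.79.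

Where does the step end, once the ring has closed? The reaction energy in electronic energy between the separate, relaxed molecules of the two sides at ωB97M-V/def2-TZVP//B3LYP-D3(BJ)/def2-SVP in the gas phase for the cyanomethyl member, -66.4 kcal/mol, is lower than that for the trifluoromethyl member, -65.3 kcal/mol.

Back at the saddle point, which distance goes with the barrier in this pair?

In this pair the lower barrier in electronic energy above the separated molecules at ωB97M-V/def2-TZVP//B3LYP-D3(BJ)/def2-SVP in the gas phase goes with the shorter N8-C5 distance at the transition state.

The calculation has one further pair of barriers. The barrier in electronic energy above the separated molecules at B3LYP-D3(BJ)/def2-SVP in the gas phase for the trifluoromethyl member, -2.0 kcal/mol, and that for the cyanomethyl member, -1.3 kcal/mol, are about the same.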